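`CC1(C)C[C@H:7]2[N:4]=[N:1][C@:6]1(C)[N:9]=[N:5]2>>CC1(C)C[CH:7]=[N:4][N:1]=[C:6]1C.[N:5]#[N:9]`

`C[C@@]1(S(C)(=O)=O)C[C@@H:7]2[N:4]=[N:1][C@@:6]1(C)[N:9]=[N:5]2>>C[C@@]1(S(C)(=O)=O)C[CH:7]=[N:4][N:1]=[C:6]1C.[N:5]#[N:9]`

As drawn, from left to right, either reaction is a retro-Diels-Alder loss of dinitrogen from the bridged adduct of an azine and an alkene or allene.

Same in both: a bicyclic core with C6 and C7 as bridgeheads, joined by three two-atom bridges. One bridge is the N4-N1 double bond, another the N9-N5 double bond. The third runs from C7 through a methylene carbon to a quaternary ring carbon, which is bonded to C6. C7 carries one hydrogen and C6 a methyl group.

For the methyl member and the methylsulfonyl member alike, two bonds break, C6-N9 and N5-C7, and no bond forms between atoms that were apart. N9-N5 goes from a double bond to the triple bond of dinitrogen. C6-N1 and C7-N4 each rise to a double bond, and N4-N1 drops to a single bond.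

The one change is on the quaternary ring carbon. In the methyl member it bears two methyl groups; in the methylsulfonyl member, one of those is replaced by a methylsulfonyl group, attached through sulfur. That carbon neither gains nor loses a bond itself, but it is next to C6, which loses one.

Products: dinitrogen, plus a six-membered ring made of C6, N1, N4, C7, the methylene carbon and the quaternary carbon, which keeps its two substituents.

Both kinds of energy rest on the geometries computed at B3LYP-D3(BJ)/def2-SVP, and the harmonic frequencies are computed there too; all barriers here come from one level, B3LYP-D3(BJ)/def2-SVP, in the gas phase; a gap is called only where it is larger than 1.0 kcal/mol; the zero of both barriers is the reactant at its lowest located minimum; to get the zero-point-corrected energy, the harmonic vibrations' zero-point energy is added to the electronic energy.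

In electronic energy, the methyl member has a barrier of 9.8 kcal/mol and the methylsulfonyl member one of 7.3 kcal/mol, a gap of 2.5 kcal/mol with the methylsulfonyl member as the lower.

For the methyl member the barrier in the zero-point-corrected energy is 8.0 kcal/mol, for the methylsulfonyl member it is 5.5 kcal/mol: the methylsulfonyl member has the lower barrier, by 2.5 kcal/mol.

The barriers move by -1.8 kcal/mol for the methyl member and by -1.8 kcal/mol for the methylsulfonyl member between electronic energy and the zero-point-corrected energy: taken as the methylsulfonyl member's barrier less the methyl member's, the gap is -2.5 kcal/mol before the change and after, the same to the tenth.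

Across 416 counted pairs of 385 reactions in this class, 1.9 kcal/mol is the median size of a barrier's move and 0.1 kcal/mol that of a gap's; eight of ten gaps move by 0.1 kcal/mol or less; the order that is called in electronic energy, in 71 pairs, stands in the zero-point-corrected energy in 59, is turned round in none and is too close to call in 12; this pair is among those counted.

With a further pair of the class in view, the gap in electronic energy stands for the gap in the zero-point-corrected energy, give or take 0.1 kcal/mol in eight cases of ten; against a gap's 0.1 kcal/mol, a barrier's own median move is 1.9 kcal/mol: twice as much or more; what is counted is what the change of the kind of energy does to a pair's gap, not the error of the harmonic treatment.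

Here the gap moves by 0.0 kcal/mol, which is within the allowance of 0.1 kcal/mol; the pair's order holds: the methylsulfonyl member has the lower barrier in electronic energy and in the zero-point-corrected energy.

How often such an estimate holds was counted on some computed cases of the class; for further cases it may hold less often.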